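Which bonds have to be made and broken in `CC(C)/[CH:3]=[S+:4]/[O-:8].C[C:5](c1ccoc1)=[CH2:9]>>CC(C)[C@H:3]1[S:4][O:8][CH2:9][C@@:5]1(C)c1ccoc1`, and what does the calculation say of the barrier of this step and of a next step of its class? Two bonds have to be made, C3-C5 and O8-C9, and no bond is severed: C3-S4 drops to a single bond, and C5-C9 drops to a single bond. As drawn, from left to right, this step is a 1,3-dipolar cycloaddition of a sulfine (a thiocarbonyl oxide) to an alkene.

The sulfine `CC(C)/[CH:3]=[S+:4]/[O-:8]` holds its reacting atoms in a chain of three: C3, S4 and O8. C3 bears one hydrogen and an isopropyl group and is joined to S4 by a double bond. S4 carries the positive formal charge, and O8, attached to it, carries the negative one. As drawn, the isopropyl group and O8 stand trans across the carbon-sulfur double bond. The alkene `[CH2:9]=[C:5](C)c1ccoc1` brings C5 and C9. C5 bears a methyl group and a furyl group, and C9 is a methylene end. None of the bonds of the furan ring is among those that change. At the transition state the reacting atoms form a ring of five atoms, and its shape is exo. Endo and exo go by the alkene's methyl group here, and not by its aryl group.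

The product `CC(C)[C@H:3]1[S:4][O:8][CH2:9][C@@:5]1(C)c1ccoc1` is uncharged and holds a new saturated ring of five atoms, with sulfur and oxygen adjacent in it. C3 now bears its hydrogen, the isopropyl group, S4 and C5. C5 is a quaternary stereocentre with the methyl and furyl groups, and C9 is a methylene group bonded to O8.

Geometries from B3LYP-D3(BJ)/def2-SVP; on them electronic energies in the gas phase, barriers from the separated molecules. At M06-2X/def2-TZVP this step's barrier is 20.4 kcal/mol, at ωB97M-V/def2-TZVP 20.7 kcal/mol: a move by +0.3 kcal/mol. Its class, 423 steps computed alike, has a median of +0.3 kcal/mol for that change, with eight of ten from -0.3 kcal/mol to +0.8 kcal/mol: this step lies inside that span. A small median move, +0.3 kcal/mol: on a next step of this class computed alike allow for 0.6 kcal/mol around the barrier at M06-2X/def2-TZVP with the median added: so near the sum came to the barrier at ωB97M-V/def2-TZVP in eight of ten or more of these steps. On this step itself 20.4 kcal/mol with the median added gives 20.7 kcal/mol, 0.0 kcal/mol from the 20.7 kcal/mol at ωB97M-V/def2-TZVP: within that allowance.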